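`Fc1c(F)c(F)c([N:4]=[N+:5]=[N-:3])c(F)c1F.FC[C:8]#[CH:6]`

Which quantity changes from member to member along with the barrier when the group on N4 is pentafluorophenyl, vinyl, (trimethylsilyl)methyl or allyl?

Start with the pentafluorophenyl member, `Fc1c(F)c(F)c([N:4]=[N+:5]=[N-:3])c(F)c1F.FC[C:8]#[CH:6]>>FC[c:8]1[n:4](-c2c(F)c(F)c(F)c(F)c2F)[n:5][n:3][cH:6]1`, and the vinyl member, `C=C[N:4]=[N+:5]=[N-:3].FC[C:8]#[CH:6]>>C=C[n:4]1[n:5][n:3][cH:6][c:8]1CF`. The alkyne `[CH:6]#[C:8]CF` is the same in all four members: C6 carries a hydrogen and C8 carries the fluoromethyl group. Two bonds form in every member, N4-C8 and N3-C6. They close a ring of five atoms, N4, N5, N3, C6 and C8, as each product is drawn. N4 is bonded to C8, so the varied group and the fluoromethyl group stand on neighbouring ring atoms.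

What differs sits directly on N4, one of the reacting atoms. The two remaining azides are `C[Si](C)(C)C[N:4]=[N+:5]=[N-:3]` and `C=CC[N:4]=[N+:5]=[N-:3]`. As drawn, the members fall into two pairs. In the pentafluorophenyl and vinyl members, N4 is bonded to a carbon with a double bond in the drawn structure, a ring carbon in one and a vinyl carbon in the other. In the (trimethylsilyl)methyl and allyl members, N4 is bonded to a methylene carbon, and that carbon carries the silicon atom in one and the vinyl group in the other.

How high are the barriers, and do the two pairs stay apart? Here the level is ωB97M-V/def2-TZVP//B3LYP-D3(BJ)/def2-SVP in the gas phase, energies are told in electronic energy and a barrier is measured from the separated molecules, save where something else is named. In rising order of the barrier in electronic energy above the separated molecules at ωB97M-V/def2-TZVP//B3LYP-D3(BJ)/def2-SVP in the gas phase: the pentafluorophenyl member, 15.2 kcal/mol; the (trimethylsilyl)methyl member, 17.2 kcal/mol, and the allyl member, 17.2 kcal/mol, about the same; the vinyl member, 19.0 kcal/mol. The spread comes out as a range of 3.8 kcal/mol between the lowest and the highest value of the barrier in electronic energy above the separated molecules at ωB97M-V/def2-TZVP//B3LYP-D3(BJ)/def2-SVP in the gas phase in the series.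

Next, the reaction energy of each member. In rising order of the reaction energy in electronic energy between the separate, relaxed molecules of the two sides at ωB97M-V/def2-TZVP//B3LYP-D3(BJ)/def2-SVP in the gas phase: the (trimethylsilyl)methyl member, -79.4 kcal/mol; the allyl member, -77.3 kcal/mol; the vinyl member, -73.4 kcal/mol; the pentafluorophenyl member, -72.3 kcal/mol. Does the reaction energy go along with the barrier here?

Among the four members, in three of the five pairs that differ in both, the lower barrier in electronic energy above the separated molecules at ωB97M-V/def2-TZVP//B3LYP-D3(BJ)/def2-SVP in the gas phase goes with the higher reaction energy between the separate, relaxed molecules of the two sides, in the other two with the lower: the two do not go one way together.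

Next come the two new bonds at the transition state. Bond orders are Wiberg bond orders in the IAO basis and charges are IAO charges, at B3LYP-D3(BJ)/def2-SVP. As for the position on the path, the transition state is early in all four members. How do the two new bonds compare within each member? N4-C8 at the transition state of the pentafluorophenyl member, 2.24 Å, is longer than N3-C6, 2.09 Å, and N4-C8 at the transition state of the vinyl member, 2.23 Å, is longer than N3-C6, 2.09 Å. N4-C8 at the transition state of the (trimethylsilyl)methyl member, 2.22 Å, is longer than N3-C6, 2.11 Å. N3-C6 at the transition state of the allyl member, 2.12 Å, is shorter than N4-C8, 2.21 Å, and N3-C6 and N4-C8 are about equally far along at the transition state of the allyl member.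

One quantity remains: the charge on N3, the atom with the formal negative charge in each drawn azide, bonded to C6 in each product. The optimised structures carry a charge of -0.12 e on N3 at the transition state of the pentafluorophenyl member and a charge of -0.13 e on N3 at the transition state of the vinyl member. The remaining two members show a charge of -0.15 e on N3 at the transition state of the allyl member and a charge of -0.17 e on N3 at the transition state of the (trimethylsilyl)methyl member. Does the charge on N3 at the transition state go along with the barrier?

Among the four members, in two of the three pairs that differ in both, the lower barrier in electronic energy above the separated molecules at ωB97M-V/def2-TZVP//B3LYP-D3(BJ)/def2-SVP in the gas phase goes with the less negative charge on N3 at the transition state, in the other one with the more negative: the two do not go one way together; in two further pairs the barrier differs though that charge does not.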